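Notes to self on the formaldehyde loss from `[H]/N=C(\O)C(C)(C)OC`. What the forecaster had in front of it: the drawn structures, the list of changing bonds, the method and the medium. What it did not have: any length, bond order, charge or energy from the calculation.

The structures, with labels: `[H]/[N:9]=[C:4](\O)[C:2](C)(C)[O:6][CH3:3]>>C[C:2](C)=[C:4](O)[NH2:9].[O:6]=[CH2:3]`. In the reactant C2 carries two methyl groups, the ether oxygen O6 and the carbon C4. C4 carries a hydroxyl group and is double-bonded to N9. O6 carries the methyl carbon C3, and H3 is one of the hydrogens on C3. Between reactant and products N9-H3 forms, C3-H3 breaks and C2-O6 breaks. On the product side there are two molecules, `C[C:2](C)=[C:4]([NH2:9])O` and `[CH2:3]=[O:6]`. As drawn, C3-O6 rises to a double bond, C2-C4 rises to a double bond, and C4-N9 drops to a single bond. The reacting atoms H3, C3, O6, C2, C4 and N9 make up a ring of six at the transition state.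

Now the forecast. The forecaster reasoned that the two methyl groups on C2 weaken the bond to the ether oxygen and stabilise the double bond that forms. It expected C2-O6 to be well stretched at the transition state for that reason. The forecaster thought the hydroxyl group on C4 donates into the imine, and it reasoned that this makes N9 a good acceptor for the hydrogen. That should take something off the cost of the hydrogen shift, in the forecaster's view. The forecaster argued that giving up a strong carbon-oxygen bond and a carbon-hydrogen bond at once would nevertheless keep the barrier up. It also judged formaldehyde to be a poor leaving fragment. The hydrogen was expected to sit between C3 and N9, with C3-H3 stretched. The forecaster pictured bond orders roughly evenly split between made and broken, and it concluded that the transition state would be central.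

Bond orders (Wiberg, IAO basis) and IAO charges are ours, at B3LYP-D3(BJ)/def2-SVP on the geometries of the RGD1 data set. The saddle point and the energies are that set's own: electronic energies at B3LYP-D3/TZVP in the gas phase, each side as the set optimised it, each molecule on its own. The set assigned the saddle point to this reaction with a trained classifier, and it reports no path followed from it at a DFT level.

Geometry of the ring comes next, beginning with the hydrogen that changes hands. The optimised saddle point has C3-H3 at 1.38 Å at the transition state. The forecast of 1.35 Å for C3-H3 came out 0.03 Å too short, which counts as a hit. On the nitrogen side of the same hydrogen I note N9-H3 at 1.29 Å. The ether bond shows up with C2-O6 at 1.98 Å. For this carbon-oxygen distance, the forecast of 1.95 Å for C2-O6 came out 0.03 Å too short, which counts as a hit.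

Bond orders for the same three bonds: the calculation finds an N9-H3 bond order of 0.46, a C3-H3 bond order of 0.45 and a C2-O6 bond order of 0.41. The three bonds that only change order come with a C3-O6 bond order of 1.35, a C2-C4 bond order of 1.27 and a C4-N9 bond order of 1.42. As shares of each bond's change: N9-H3 has made 50% of its change in bond order, and C3-H3 has made 53% of its change in bond order. For the ether bond, C2-O6 has made 56% of its change in bond order. Over the set, the three forming and breaking bonds have made 53% of their change in bond order on average. Also worth keeping is a synchronicity of 0.97 at the transition state. Where that puts the saddle point: the blind forecast that the transition state would be central holds: the saddle point is central.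

Energies close these notes. The two products come with a reaction energy of 22.1 kcal/mol. The way back has a 31.0 kcal/mol reverse barrier above the separate products. In the forward direction the computed result is a 53.0 kcal/mol barrier above the reactant. On that number, the blind forecast of 43.0 kcal/mol for the barrier came out 10.0 kcal/mol too low.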